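`C=C/[CH:7]=[CH:4]\[CH:6]=[CH:5]/[CH2:2]c1ccoc1>>C=C[CH2:7]/[CH:4]=[CH:6]\[CH:5]=[CH:2]\c1ccoc1`

`C=C/[CH:7]=[CH:4]\[CH:6]=[CH:5]/[CH2:2]C(F)(F)F>>C=C[CH2:7]/[CH:4]=[CH:6]\[CH:5]=[CH:2]\C(F)(F)F`

As drawn, from left to right, either reaction is a [1,5]-sigmatropic hydrogen shift.

One group is the whole change between the two structures: C2 carries a furan ring in the 3-furyl member, bonded through a ring carbon that has no bond to the ring oxygen, and a carbon bearing three fluorines in the trifluoromethyl member. The rest of the drawing is common to both. Each reactant is a chain of seven carbons with three double bonds. A vinyl group stands on C7, C7 is double-bonded to C4, C4 is singly bonded to C6, C6 is double-bonded to C5, and C5 is singly bonded to C2. C2 is a methylene at the end of the chain, and H2 is one of its two hydrogens. In both reactions the H2-C2 bond breaks and the H2-C7 bond forms. Along the chain, C2-C5 and C6-C4 each rise to a double bond, while C5-C6 and C4-C7 each drop to a single bond. The changed group sits directly on a reacting atom, C2, the carbon that gives up H2. In each product C7 is a methylene between the vinyl group and C4, C4-C6 and C5-C2 are the double bonds of a diene, and the furan ring or the trifluoromethyl group stands on its end, C2.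

Electronic energy and the gas phase apply to every barrier here; which barrier is the lower is said only for gaps over 1.0 kcal/mol; each structure is the one optimised at B3LYP-D3(BJ)/def2-SVP, whatever the level of its energy; a barrier means, for both members, the height above the reactant at its lowest located minimum.

The 3-furyl member comes to a barrier of 39.3 kcal/mol at B3LYP/def2-SVP, the trifluoromethyl member to one of 43.4 kcal/mol; between the two lies a gap of 4.1 kcal/mol, the 3-furyl member being the lower.

At B3LYP-D3(BJ)/def2-SVP, the 3-furyl member has a barrier of 36.4 kcal/mol and the trifluoromethyl member one of 40.3 kcal/mol; the 3-furyl member's is the lower by 3.9 kcal/mol.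

The barriers move by -2.9 kcal/mol for the 3-furyl member and by -3.1 kcal/mol for the trifluoromethyl member between B3LYP/def2-SVP and B3LYP-D3(BJ)/def2-SVP; the gap between the two, counted as the trifluoromethyl member's barrier less the 3-furyl member's, changes from +4.1 kcal/mol to +3.9 kcal/mol, by 0.2 kcal/mol.

Among 243 counted pairs that 139 reactions of the class form, the median size of a barrier's move is 2.5 kcal/mol, that of a gap's move 0.3 kcal/mol; 0.8 kcal/mol or less is the move of eight gaps in ten; taken over the 113 pairs whose gap is called at B3LYP/def2-SVP: the same order at B3LYP-D3(BJ)/def2-SVP in 99, the other order in 1, too close to call in 13; this pair is one of those counted.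

As for a further pair of this class, carry the gap over from B3LYP/def2-SVP to B3LYP-D3(BJ)/def2-SVP unchanged and allow 0.8 kcal/mol, which covers eight cases of ten; the barriers themselves move at least twice as far: 2.5 kcal/mol in the median against 0.3 kcal/mol; none of these numbers says how accurate either level is.

This pair's gap moves by 0.2 kcal/mol, within the allowance of 0.8 kcal/mol; the pair's order holds: the 3-furyl member has the lower barrier at B3LYP/def2-SVP and at B3LYP-D3(BJ)/def2-SVP.

How often such an estimate holds was counted on some computed cases of the class; for further cases it may hold less often.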